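The bonds to make and break stand in this drawing by their labels: `COc1cccc([C:9]#[C:2][CH2:1][O:4][S:6]C)c1>>COc1cccc([C:9](=[C:2]=[CH2:1])[S@@:6](C)=[O:4])c1`. C9-S6 forms and C1-O4 breaks, which moves sulfur S6, still bonded to oxygen O4, onto the alkyne carbon C9. The starting material is a propargylic sulfenate, an open chain: C9 and C2 share the triple bond, C2 is bonded to the methylene carbon C1, C1 is bonded to O4, O4 is bonded to S6, and S6 carries a methyl group. C9 bears the benzene ring directly, and that ring carries a methoxy group meta to C9. C2 is the inner alkyne carbon and bears no group of its own. C1 carries two hydrogens and no further group. At the transition state the reacting atoms C9, C2, C1, O4 and S6 form a ring of five atoms. The product is an allenyl sulfoxide: C9-C2 drops from a triple to a double bond, C2-C1 rises to a double bond, and O4-S6 rises to a double bond. C9 now bears sulfur, and C1 is a methylene end.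

Of this reaction's class 35 reactions are computed by us and summarised on a card (the numbers of one class's reactions, counted together); each is, as drawn, a [2,3]-sigmatropic rearrangement of a propargylic sulfenate to an allenyl sulfoxide; all of them start from a propargylic methanesulfenate with a group on the alkyne's end carbon or the carbon that bears oxygen, or a propargylic sulfenate with a group on the alkyne's end carbon and a CH2 group on sulfur. A barrier counts from the minimum at the reactant end of the path; all energies are electronic, at ωB97M-V/def2-TZVP//B3LYP-D3(BJ)/def2-SVP in the gas phase. 22.0 kcal/mol is the card's median barrier, and 15.6 kcal/mol to 23.9 kcal/mol holds eight of ten of its barriers. On its own members, one left out at a time, the card's estimate errs by 1.9 kcal/mol on the mean and stays within two kcal/mol for 74% of them. The estimate for this reaction is 22.1 kcal/mol: the median of the members beside it. This reaction's own calculation finds a barrier of 21.9 kcal/mol. The range of eight in ten of the card's barriers has this one inside it. Estimate and calculation lie 0.2 kcal/mol apart, the estimate too high; on the mean the card errs by 1.9 kcal/mol, so this miss is the smaller. At the saddle point, C9-S6: between 2.08 Å and 2.57 Å in eight of ten of the card's reactions, 2.31 Å by the card's estimate, 2.29 Å in the calculation; C1-O4: between 1.77 Å and 1.97 Å in eight of ten of the card's reactions, 1.93 Å by the card's estimate, 1.88 Å in the calculation.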